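Notes on the sulfine step, for later.

Reactant end of the path: two molecules, each still as drawn, the sulfine `CC(C)/C=[S+]/[O-]` and the alkyne `CC#CC=O`. The whole step, with labels on the reacting atoms: `CC(C)/[CH:7]=[S+:9]/[O-:8].C[C:5]#[C:6]C=O>>CC(C)[C@@H:7]1[S:9][O:8][C:6](C=O)=[C:5]1C`.

As drawn, from left to right, this step is a 1,3-dipolar cycloaddition of a sulfine (a thiocarbonyl oxide) to an alkyne.

Reading the sulfine: C7 carries the isopropyl group and one hydrogen and is double-bonded to S9. S9 bears the formal positive charge, and O8, singly bonded to S9, bears the formal negative charge. Reading the alkyne: C5 carries the methyl group, C6 carries the aldehyde group, and C5-C6 is the triple bond.

On the product side there is a ring of five atoms, running C7, S9, O8, C6, C5 and back to C7, with no formal charges left. Two bonds form: C7-C5, which joins the carbon of the sulfine to the alkyne carbon with the methyl group, and O8-C6, which joins the oxygen to the alkyne carbon with the aldehyde group. C7-S9 drops to a single bond. C5-C6 is a double bond in the ring. C7, now bonded to S9, C5, the isopropyl group and a hydrogen, is a stereocentre as drawn.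

Open questions for the path. Where on it does the transition state lie? How high is it? Do C7-C5 and O8-C6 change together or one after the other?

Conventions, so I don't have to look them up again. Barriers are counted from the complex of the two partners; unless something else is named they are given in electronic energy, in the gas phase, at B3LYP-D3(BJ)/def2-SVP. Also, by bond order is meant the Wiberg bond order in the IAO basis.

On the computed path, the atoms to watch are the two pairs that end up bonded, C7 with C5 and O8 with C6, and the energy goes alongside them. 2% into the stretch of the path in which the bonds change, the electronic energy at B3LYP-D3(BJ)/def2-SVP in the gas phase stands at 8.2 kcal/mol above the complex of the two partners; C7-C5 is 2.62 Å long (bond order 0.07), O8-C6 is 2.55 Å long (0.05).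

Next thing to find is the top of the climb. The transition state lies at 36% of the stretch of the path in which the bonds change. Judged by how far the bond changes have come, the transition state is early.

Then its height. In the calculation the saddle point comes with a barrier of 16.5 kcal/mol in electronic energy above the complex of the two partners at B3LYP-D3(BJ)/def2-SVP in the gas phase. Right beside that stands a barrier of 24.6 kcal/mol in electronic energy above the complex of the two partners at ωB97M-V/def2-TZVP//B3LYP-D3(BJ)/def2-SVP in the gas phase.

Which of the two new bonds has come further at the transition state? C7-C5 is further along than O8-C6 at the transition state.

And over the whole stretch, do they change together or one after the other? Along the path the bonds change in one stage. Along the path O8-C6 lags behind C7-C5. In numbers, C7-C5 reaches half of its change at 43% of the stretch of the path in which the bonds change, and O8-C6 reaches half of its change at 59% of that stretch.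

The next place to look is past the top: the same two pairs, C7 with C5 and O8 with C6, and the energy once more. 75% into the stretch of the path in which the bonds change, the electronic energy at B3LYP-D3(BJ)/def2-SVP in the gas phase stands at 9.5 kcal/mol below the complex of the two partners; C7-C5 is 1.65 Å long (bond order 0.90), O8-C6 is 1.78 Å long (0.73).

The point at 75% of that stretch is not the path's end: its energy stands 51.0 kcal/mol above the minimum at the product end of the path. The step has a reaction energy in electronic energy between the minima at the two ends of the path at B3LYP-D3(BJ)/def2-SVP in the gas phase that comes to -60.5 kcal/mol. A basis as small as def2-SVP describes oxidised sulfur poorly. This step's reaction energy is better taken from ωB97M-V/def2-TZVP, which on the same geometries gives -50.0 kcal/mol.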